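The groups at the reacting atoms can be read off the drawing: `[N-:9]=[N+:7]=[O:6].Brc1ccc(C[C:1]#[CH:2])cc1>>Brc1ccc(C[c:1]2[o:6][n:7][n:9][cH:2]2)cc1`. As drawn, from left to right, this step is a 1,3-dipolar cycloaddition of nitrous oxide to an alkyne.

What does each molecule bring? Nitrous oxide is an open chain of three atoms, N9, N7 and O6, joined by two double bonds as drawn. N7 carries the formal positive charge, N9 the formal negative charge, and O6 is the uncharged oxygen end. The alkyne is terminal: C2 bears one hydrogen, and C1 bears a methylene group, whose other bond goes to a benzene ring with a bromine atom para to it.

Which new bonds join the two molecules? O6-C1 forms, linking the oxygen end to the carbon that bears the methylene group. N9-C2 forms, linking the formally negative nitrogen to the carbon that bears the hydrogen.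

What is drawn differently among the existing bonds? O6-N7 drops to a single bond. C1-C2, a triple bond in the alkyne, is a double bond in the product, whose ring of five atoms carries no formal charge.

Every structure stays as optimised in the gas phase; a solvent model changes the energy alone; barriers are heights above the separated molecules; the barriers told here are electronic energies, all at B3LYP-D3(BJ)/def2-SVP. The barrier of this step is 23.9 kcal/mol in a conductor-like polarizable continuum model of acetonitrile, 22.8 kcal/mol in the SMD (solvation model based on density) continuum model of acetonitrile: the change of model shifts the barrier by -1.1 kcal/mol. Looking at all 99 counted steps of this class, the shifts centre on a median of -1.1 kcal/mol, with eight of ten inside -1.2 kcal/mol to -0.7 kcal/mol; this step belongs to those counted and lies within that span. When a further step of the class is taken up, the barrier in the conductor-like model of acetonitrile less 1.1 kcal/mol serves as the estimate of the one in the SMD model of acetonitrile, in most cases within 0.4 kcal/mol, the span's greatest distance from the median; the margin takes up the spread of the shift: how near a continuum model comes to a real solvent is another matter. Put to this step, the rule gives 23.9 kcal/mol less 1.1 kcal/mol, or 22.8 kcal/mol: to the tenth the barrier computed in the SMD model of acetonitrile; with nothing taken off the gap would be 1.1 kcal/mol.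

How often such an estimate holds was counted on some computed cases of the class; for further cases it may hold less often.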